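`C[C:9](C)=[CH:5]C(F)(F)F.CC(C)[C:7](=[O:10])[O:4][OH:2]>>C[C:9]1(C)[C@H:5](C(F)(F)F)[O:2]1.CC(C)[C:7]([OH:10])=[O:4]`

`C[C:9](C)=[CH:5]F.CC(C)[C:7](=[O:10])[O:4][OH:2]>>C[C:9]1(C)[C@@H:5](F)[O:2]1.CC(C)[C:7]([OH:10])=[O:4]`

The two reactions shown share their class: either one, taken from left to right as drawn, is an epoxidation of an alkene by a peracid (the Prilezhaev reaction).

One group is swapped between the two structures: where the trifluoromethyl member has a trifluoromethyl group on C5, the fluoro member has a single fluorine atom. On the left-hand side of each reaction stand an alkene and a peracid. The alkene has two methyl groups on C9, and C9 is double-bonded to C5, which carries one hydrogen and the swapped group. The peracid has an isopropyl group on C7, with O10 double-bonded to that carbon, O4 on C7, O2 on O4 and H2 on O2. On the right-hand side stand a three-membered ring of two carbons and one oxygen, and a carboxylic acid. In both members the right-hand side has three bonds that the left-hand side lacks: C9-O2, C5-O2 and H2-O10. Two bonds are gone: O2-H2 and O2-O4. C9-C5 drops to a single bond, O4-C7 rises to a double bond, and C7-O10 drops to a single bond. The swapped group stands on C5 on both sides, an atom whose bonds change: on the left C5 is a carbon of the double bond, on the right a ring carbon. In the trifluoromethyl member C5 is bonded to the group's carbon, and the three fluorines sit on that carbon, next to C5. In the fluoro member the fluorine is bonded to C5 itself.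

Neither the kind of energy nor the medium changes: each number is an electronic reaction energy in the gas phase; the structures of reactants and products were optimised once, at B3LYP-D3(BJ)/def2-SVP, and both levels use them; lower means more negative or less positive, and a lower member is named only where the two differ by more than 1.0 kcal/mol; one definition serves both members: right-hand side less left-hand side, taken between the separate, relaxed molecules of the two sides.

For the reaction energy at B3LYP-D3(BJ)/def2-SVP the calculation returns -48.6 kcal/mol for the trifluoromethyl member and -55.2 kcal/mol for the fluoro member, so that the fluoro member lies 6.6 kcal/mol lower.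

The trifluoromethyl member's reaction energy at B3LYP-D3(BJ)/def2-TZVP amounts to -44.5 kcal/mol, the fluoro member's to -51.6 kcal/mol, so that the fluoro member lies 7.1 kcal/mol lower.

On paper, the fluoro member's reaction forwards and the trifluoromethyl member's backwards add up to an exchange, whose energy is the fluoro member's reaction energy less the trifluoromethyl member's.

The trifluoromethyl member's reaction energy shifts by +4.1 kcal/mol between B3LYP-D3(BJ)/def2-SVP and B3LYP-D3(BJ)/def2-TZVP; the fluoro member's shifts by +3.6 kcal/mol; with its sign, the difference is -6.6 kcal/mol before and -7.1 kcal/mol after the change, 0.5 kcal/mol apart.

For 570 pairs from 412 reactions of the class, a pair's difference changes by a median of 0.2 kcal/mol, against 2.9 kcal/mol for a reaction energy alone, both as sizes; in eight pairs out of ten the change is 0.5 kcal/mol or less; ranking is possible at B3LYP-D3(BJ)/def2-SVP for 314 pairs: at B3LYP-D3(BJ)/def2-TZVP the ranking comes out the same in 302, opposite in none, too close to call in 12; this pair was itself counted.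

If a further pair from the class is to be judged, the difference at B3LYP-D3(BJ)/def2-SVP is kept as the estimate at B3LYP-D3(BJ)/def2-TZVP, with 0.5 kcal/mol either way covering eight cases out of ten; in 302 of the 314 ranked pairs the lower member stays the same; single reaction energies are shifted at least twice as much, 2.9 kcal/mol against 0.2 kcal/mol in the median; the accuracy of either level is not what these counts test.

Held against that rule, this pair's difference changes by 0.5 kcal/mol, within the rule's 0.5 kcal/mol; the fluoro member stays the lower member, at B3LYP-D3(BJ)/def2-SVP and at B3LYP-D3(BJ)/def2-TZVP.

How often such an estimate holds was counted on some computed cases of the class; for further cases it may hold less often.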